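A: Here is the problem. Take `C[C@H:2](O)[N+:7]([O-:3])=[CH2:8]>>C[CH:2](O)[O:3][N:7]=[CH2:8]`. The level is B3LYP-D3/TZVP in the gas phase and the energies are given in electronic energy, unless something else is named; a barrier is counted from the reactant as the data set optimised it on its own. The RGD1 data set reports no path followed from this saddle point at a DFT level; it assigned the saddle point to this reaction with a trained classifier; the energies, at B3LYP-D3/TZVP, are the set's own, and the bond orders and charges are ours, at B3LYP-D3(BJ)/def2-SVP on the set's geometries. How high is the barrier, and which of the two bonds, C2-N7 or C2-O3, is further along at the transition state?

B: Read the structures for me.

A: In the reactant, N7 carries a formal positive charge and holds three neighbours: the methylene carbon C8 by a double bond, the negatively charged oxygen O3, and C2. C2 is the carbon that bears a methyl group, a hydroxyl group and a hydrogen. In the product, C2 sits on O3, and N7 is neutral, with only O3 and C8 as neighbours.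

B: So which bonds change?

A: Two as drawn. C2-N7 breaks and C2-O3 forms. The bond between O3 and N7 is there on both sides, so the carbon group changes from one atom to its direct neighbour.

B: What shape does that force on the transition state?

A: C2, N7 and O3 make a ring of three atoms. The calculation gives lengths of 2.27 Å for C2-O3 and 2.19 Å for C2-N7 at the transition state.

B: Lengths alone do not tell me how much bonding is in each. What do the bond orders say?

A: A word on definitions: charges are IAO charges and bond orders are Wiberg bond orders in the IAO basis, at B3LYP-D3(BJ)/def2-SVP on the data set's geometries. The saddle point has a C2-N7 bond order of 0.23 at the transition state and a C2-O3 bond order of 0.19.

B: And as shares of each bond's own change between reactant and product?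

A: On that measure, C2-N7 has made 74% of its change in bond order, and C2-O3 has made 15% of its change in bond order. The calculation puts a figure on the evenness too, a synchronicity of 0.34 at the transition state.

B: With so little bonding to C2 from either side, where does the charge sit?

A: The calculation finds 0.31 e on C2 at the transition state and -0.56 e on O3.

B: Now the main question. What does the climb cost?

A: The calculation gives a barrier of 57.5 kcal/mol in electronic energy at B3LYP-D3/TZVP in the gas phase (above the reactant as the data set optimised it on its own).

B: And how do the two sides compare in energy?

A: The calculation gives a -6.3 kcal/mol reaction energy in electronic energy at B3LYP-D3/TZVP in the gas phase (between the molecules of the two sides, each as the data set optimised it on its own).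

B: Then what does the way back cost?

A: For that direction the calculation gives a 63.8 kcal/mol reverse barrier in electronic energy at B3LYP-D3/TZVP in the gas phase (above the product as the data set optimised it on its own).

In short: a barrier of 57.5 kcal/mol in electronic energy at B3LYP-D3/TZVP in the gas phase (above the reactant as the data set optimised it on its own); C2-N7 further along than C2-O3 at the transition state.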